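Notes to self on one cycloaddition, starting from what is drawn. The diene `O=[N+]([O-])/[CH:8]=[CH:5]/[CH:1]=[CH2:6]` carries a nitro group on C8, while its other end, C6, is a plain methylene end. The alkene `N#C/[CH:3]=[CH:7]/C#N` has one cyano group on C3 and one on C7, trans to each other. C6-C3 forms and C8-C7 forms. C1-C5 rises to a double bond, while C8-C5, C1-C6 and C3-C7 drop to single bonds. The reacting atoms make a ring of six atoms at the transition state, and the product is `N#C[C@@H]1[C@@H](C#N)CC=C[C@@H]1[N+](=O)[O-]`.

The forecaster reasoned that the nitro group pulls density out of the diene through C8. It reasoned that the two cyano groups leave the alkene short of electrons as well, so the frontier orbitals of the two partners should be mismatched. The barrier was therefore expected to lie above that of a well-polarised pairing. For the reaction energy, the forecaster argued that trading three pi bonds for two sigma bonds and one new pi bond should release energy. It thought that the lost conjugation between nitro group and diene would take some of that back.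

Convention for the energies: what follows is electronic energy at ωB97M-V/def2-TZVP on geometries from B3LYP-D3(BJ)/def2-SVP in the gas phase wherever nothing else is named, with each barrier counted from the separated molecules. For the saddle point the calculation finds a barrier of 19.4 kcal/mol in electronic energy above the separated molecules at ωB97M-V/def2-TZVP//B3LYP-D3(BJ)/def2-SVP in the gas phase. On that height, the blind forecast of 24.0 kcal/mol for the barrier in electronic energy above the separated molecules at ωB97M-V/def2-TZVP//B3LYP-D3(BJ)/def2-SVP in the gas phase came out 4.6 kcal/mol too high. The blind forecast of -36.0 kcal/mol for the reaction energy in electronic energy between the separate, relaxed molecules of the two sides at ωB97M-V/def2-TZVP//B3LYP-D3(BJ)/def2-SVP in the gas phase came out 8.7 kcal/mol too high.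

Now the same saddle point in other kinds of energy. With the vibrational ground level counted in, going from electronic energy to electronic energy with zero-point energy at B3LYP-D3(BJ)/def2-SVP in the gas phase raises the barrier, counted from the separated molecules, by 1.7 kcal/mol. The enthalpy of activation is the difference in enthalpy between the transition state and the starting molecules, meaning the electronic energy plus zero-point and thermal terms. Here going from electronic energy to enthalpy at B3LYP-D3(BJ)/def2-SVP in the gas phase moves the barrier, counted from the separated molecules, by 0.9 kcal/mol, which counts as about the same. Next in line is a barrier of 34.0 kcal/mol in free energy (harmonic, 1 atm) above the separated molecules at ωB97M-V/def2-TZVP//B3LYP-D3(BJ)/def2-SVP in the gas phase. Treating the low modes differently leads to a barrier of 34.7 kcal/mol in free energy (low modes after Grimme, 1 atm) above the separated molecules at ωB97M-V/def2-TZVP//B3LYP-D3(BJ)/def2-SVP in the gas phase. Changing the standard state as well leaves a barrier of 32.8 kcal/mol in free energy (low modes after Grimme, 1 M) above the separated molecules at ωB97M-V/def2-TZVP//B3LYP-D3(BJ)/def2-SVP in the gas phase.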